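`C1CC1[N+:8](=[CH2:5])[O-:6].O=[N+]([O-])[C:4]1=[CH:9]CCC1`

Notes for later, this step only. The ring of atoms in which the bonds change has five members: C5, N8, O6, C4 and C9. As drawn, the reaction is `C1CC1[N+:8](=[CH2:5])[O-:6].O=[N+]([O-])[C:4]1=[CH:9]CCC1>>O=[N+]([O-])[C@:4]12CCC[C@H:9]1[CH2:5][N:8](C1CC1)[O:6]2`. The step drawn here, read from left to right, is a 1,3-dipolar cycloaddition of a nitrone to an alkene. The ring that holds the reacting double bond sits under the dipole's middle atom, and the group on that ring's reacting carbon points away from that atom.

Now the two partners, atom by atom. In `C1CC1[N+:8](=[CH2:5])[O-:6]` the dipole runs C5, N8, O6. C5 is a methylene end, double-bonded to N8. N8 carries the formal plus charge and a cyclopropyl ring, and O6 carries the formal minus charge. In `O=[N+]([O-])[C:4]1=[CH:9]CCC1` the double bond joins C4 and C9 inside a five-membered carbon ring. C4 bears the nitro group and C9 bears one hydrogen.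

Two bonds form: C5 joins C9, and O6 joins C4. C5-N8 drops to a single bond, and C9-C4 drops to a single bond. In the drawn product a new five-membered ring holds C5, N8, O6, C4 and C9, and it shares C9-C4 with the carbon ring. The nitro group stays on C4, the cyclopropyl ring stays on N8, and N8 and O6 carry no formal charge.

Two things to settle on the way: where along the path the transition state lies, and whether the two new bonds change together or one after the other.

Conventions: here the level is B3LYP-D3(BJ)/def2-SVP in the gas phase, energies are told in electronic energy and a barrier is measured from the complex of the two partners, save where something else is named. Also, bond orders are Wiberg bond orders in the IAO basis and charges are IAO charges.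

Take C5-C9 and O6-C4 as the two distances to watch. The point at 1% of the stretch of the path in which the bonds change has an electronic energy at B3LYP-D3(BJ)/def2-SVP in the gas phase of 3.9 kcal/mol above the complex of the two partners, with 2.59 Å for C5-C9 (bond order 0.08), 2.61 Å for O6-C4 (0.05).

Where does the transition state lie? 37% of the stretch of the path in which the bonds change lies before the transition state. How high does it stand? The calculation finds a barrier that comes to 12.3 kcal/mol in electronic energy above the complex of the two partners at B3LYP-D3(BJ)/def2-SVP in the gas phase. Next to it stands a barrier that comes to 16.9 kcal/mol in electronic energy above the complex of the two partners at ωB97M-V/def2-TZVP//B3LYP-D3(BJ)/def2-SVP in the gas phase.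

What do C5-C9 and O6-C4 look like at that saddle point? The point at 37% of the stretch of the path in which the bonds change has an electronic energy at B3LYP-D3(BJ)/def2-SVP in the gas phase of 12.3 kcal/mol above the complex of the two partners, with 1.98 Å for C5-C9 (bond order 0.50), 2.36 Å for O6-C4 (0.22). How far have the two forming bonds come there? At the transition state the two forming bonds stand, on average, at 35% of their change in bond order; under 40% counts as early and over 60% as late, so it is early; the per cent of the stretch measures something else, the place on the way.

Do C5-C9 and O6-C4 change together or one after the other? Along the path C5-C9 changes before O6-C4. C5-C9 has made half of its change by 37% of the stretch of the path in which the bonds change, and O6-C4 has made half of its change by 69% of that stretch. The path has a single stage.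

Then the same two bonds again, C5-C9 and O6-C4. The point at 98% of the stretch of the path in which the bonds change has an electronic energy at B3LYP-D3(BJ)/def2-SVP in the gas phase of 13.0 kcal/mol below the complex of the two partners, with 1.55 Å for C5-C9 (bond order 0.96), 1.51 Å for O6-C4 (0.90). At 98% of that stretch the path is not yet at its end: the energy there lies 9.8 kcal/mol above the minimum at the product end of the path. The calculation gives a reaction energy that comes to -22.8 kcal/mol in electronic energy between the minima at the two ends of the path at B3LYP-D3(BJ)/def2-SVP in the gas phase.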